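`O=c1o[cH:2][cH:3][cH:5][c:4]1F.c1ccc([C:7]#[CH:8])nc1>>O=C1O[C@@H:2]2[CH:3]=[CH:5][C@@:4]1(F)[C:7](c1ccccn1)=[CH:8]2`

`O=c1o[cH:2][cH:3][cH:5][c:4]1F.[CH:7]#[CH:8]>>O=C1O[C@H:2]2[CH:3]=[CH:5][C@:4]1(F)[CH:7]=[CH:8]2`

Each of the two reactions drawn here, read from left to right, is a Diels-Alder reaction of a 2-pyrone with an alkyne.

What stays the same in both reactions is the diene: a six-membered ring of five carbons and one oxygen, with a carbonyl carbon between the ring oxygen and C4. C4 bears the fluorine, C2 is bonded to the ring oxygen, and C2, C3 and C5 each bear a hydrogen. The ring is drawn with double bonds at C3-C2 and C4-C5. The partner in the 2-pyridyl member and in the hydrogen member is an alkyne, with C7 and C8 joined by a triple bond and a hydrogen on C8. In both members two bonds form, C4-C7 and C2-C8, and no bond breaks. In the same step C3-C2 drops to a single bond, C4-C5 drops to a single bond, C5-C3 rises to a double bond, and C7-C8 becomes a double bond. The one group that is changed stands on C7, an atom that gains a bond: the 2-pyridyl member has there a pyridine ring joined through the carbon next to its nitrogen, and the hydrogen member has a hydrogen. Each product is a bridged bicyclic lactone. C2 and C4 are its bridgeheads, linked by three bridges: the ring oxygen with the carbonyl carbon, C3 and C5 with their double bond, and C8 and C7 with theirs. The fluorine remains on C4, and in the product of the 2-pyridyl member the pyridine ring stands on the alkene carbon C7, which is bonded to C4.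

A gap is called only where it is larger than 1.0 kcal/mol; one set of geometries, from the gas phase, serves both media; both members' barriers are counted from the separated molecules; the kind of energy and the level stay the same throughout: electronic energy, at B3LYP-D3(BJ)/def2-SVP. The 2-pyridyl member's barrier stands at 13.1 kcal/mol and the hydrogen member's at 17.4 kcal/mol in the gas phase: the 2-pyridyl member has the lower barrier, by 4.3 kcal/mol. In a conductor-like polarizable continuum model of acetonitrile the barrier is 14.9 kcal/mol for the 2-pyridyl member and 18.7 kcal/mol for the hydrogen member; the 2-pyridyl member's is the lower by 3.8 kcal/mol. The change from the gas phase to the conductor-like model of acetonitrile moves the 2-pyridyl member's barrier by +1.8 kcal/mol and the hydrogen member's by +1.3 kcal/mol; the hydrogen member's barrier less the 2-pyridyl member's makes a gap of +4.3 kcal/mol before the change and of +3.8 kcal/mol after, a move of 0.5 kcal/mol. For the 533 pairs counted in this class, which 315 reactions make up, barriers move by 1.2 kcal/mol in the median, gaps by 0.5 kcal/mol, each taken without its sign; in eight of ten pairs the gap moves by 0.9 kcal/mol at most; 344 of the pairs have a gap that is called in the gas phase: in the conductor-like model of acetonitrile the order is kept in 308 of these, turned round in none and too close to call in 36; the count takes in this pair too. Where a further pair of the class comes in, the estimate of the gap in the conductor-like model of acetonitrile is the gap in the gas phase, to within 0.9 kcal/mol in eight cases of ten; a barrier by itself moves by 1.2 kcal/mol in the median, at least twice as far as a gap (0.5 kcal/mol); these numbers leave aside how near the continuum model comes to the truth. With 0.5 kcal/mol, the move of this pair's gap lies within the allowance of 0.9 kcal/mol; and the order stands: the lower barrier is the 2-pyridyl member's in the gas phase and in the conductor-like model of acetonitrile.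

How often such an estimate holds was counted on some computed cases of the class; for further cases it may hold less often.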